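How far along its path does the saddle point of this step lie, and does the step go with the rest of its class?

Good question, and the place to begin is the drawing itself, with the groups that sit on the reacting atoms and next to them: `CC/[CH:4]=[CH:1]/C(=[OH+])[C:8](C)=[CH2:3]>>CC[C@H:4]1[CH2:3][C+:8](C)C(O)=[CH:1]1`.

As drawn, from left to right, this step is a Nazarov cyclisation.

Read the left side slowly. The reactant is a ketone protonated at oxygen. Its central carbon has no label and is double-bonded to an oxygen that bears one hydrogen and the formal positive charge. Two arms leave that central carbon. One arm starts at C1, which bears one hydrogen and is double-bonded to C4. C4 bears one hydrogen and an ethyl group. The other arm starts at C8, which bears a methyl group and is double-bonded to C3. C3 is a methylene end, with two hydrogens and no other group.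

Now compare the atoms in pairs. At the ends of the arms, C3 bears hydrogens alone, while C4 bears the ethyl group. Beside the central carbon, C8 bears the methyl group, while C1 bears a hydrogen. The two arms therefore differ at both positions, and the protonated carbonyl group stands next to C1 and C8.

Turn to the right side. The ends of the arms are joined, and the five carbons C3, C8, the central carbon, C1 and C4 now make up a five-membered ring. C3-C4 forms. C3-C8 drops to a single bond, and C1-C4 drops to a single bond. One bond forms and none breaks, so the other changes are changes of bond order.

The groups stay where they were. C4 keeps its ethyl group and its hydrogen, and it is drawn with a defined configuration. C3 is now a ring methylene between C4 and C8. C8 keeps its methyl group and now carries the formal positive charge. The central carbon bears a hydroxyl group and is double-bonded to C1, which keeps its hydrogen.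

The charge of the whole stays a single positive one, drawn on oxygen at the left and on C8 at the right. Your question therefore comes down to the new bond between C3 and C4, and to how far it has come at the saddle point.

At B3LYP-D3(BJ)/def2-SVP in the gas phase: electronic energies, counted from the minimum at the reactant end of the path; a bond's progress is the share made of its change in Wiberg bond order between the path's two ends.

15.3 kcal/mol up to the saddle point, -6.3 kcal/mol from end to end of the path.

The saddle point in numbers: C3-C4 2.13 Å (bond order 0.42).

There the forming bond has come 40% of its way; in its class, 48 steps computed alike, the median is 43% and eight of ten lie between 32% and 51%: this step lies inside that span.

These steps split at their median reaction energy, -4.2 kcal/mol: the half with the lower reaction energies has its saddle points at a median of 36%, the other half at 48%: in this class the bonds have come less far at the saddle points of the steps with the lower reaction energies; this step is of the half with the lower reaction energies.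

Three classes, computed alike and ordered by their median reaction energies, each with that median and, behind it, the median of how far the bonds have come at its saddle points: a Diels-Alder reaction, 3,859 steps: -34.9 kcal/mol, 35%; a cycloreversion of a primary ozonide to a carbonyl oxide and a carbonyl compound, 32 steps: -10.1 kcal/mol, 54%; this step's class, 48 steps: -4.2 kcal/mol, 43%.

On a next step of this step's class allow for 11 points to either side of the class's median: eight of ten or more of its steps lie within that; less far the lower that next step's reaction energy.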